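At the reactant end of the path, before any bond has started to change, one bicyclic molecule stands on the left of the drawing and two molecules stand on the right: `N#C[C:2]1=[C:7](c2ccco2)[C@H:8]2O[C@@H:5]1[CH:3]=[CH:4]2>>N#C[c:2]1[c:7](-c2ccco2)[cH:8]o[cH:5]1.[CH:4]#[CH:3]`. The step drawn here, read from left to right, is a retro-Diels-Alder loss of an alkyne from a 7-oxanorbornadiene to a furan. The skeleton of the reactant is a six-membered carbon ring with one oxygen atom bridging across it, and that bridge divides the frame into two five-membered rings that share the oxygen. C8 and C5 are the two bridgehead carbons. Each holds the oxygen and one hydrogen. C8 is also bonded to C7 and C4, and C5 is also bonded to C2 and C3. Two links of two carbons each run between the bridgeheads. One is C3-C4, a plain double bond with one hydrogen on each carbon and no other group. The other is C7-C2, a double bond that carries the substituents of the molecule: C2 bears the cyano group, and C7 bears a furan ring joined through the carbon next to its own oxygen. So C8 stands next to the carbon with the furan ring, C5 stands next to the carbon with the cyano group, and the two bridgeheads are different as drawn.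

Reading from left to right, two bonds break: C8-C4 and C5-C3. These are the two single bonds that tie the unsubstituted link to the bridgeheads. With both broken, C3 and C4 stand as a separate molecule, acetylene, each still with its hydrogen, and C3-C4 ends as a triple bond. No bond forms between atoms that were apart. The ring of the oxygen, C8, C7, C2 and C5 stays whole and becomes the new furan. Written with alternating bonds, C8-C7 rises to a double bond, C2-C5 rises to a double bond, and C7-C2 drops to a single bond. C8 and C5 keep their oxygen and their hydrogens, and they are now the two ring carbons next to that oxygen. The cyano group stays on C2 and the furan ring stays on C7, so the product is a furan with these two groups on neighbouring carbons, one of them a second furan ring.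

A bond's progress is the share made of its change in Wiberg bond order from end to end of the path; the energies, electronic, in the gas phase, at B3LYP-D3(BJ)/def2-SVP, count from the minimum at the reactant end of the path. This step's barrier is 40.2 kcal/mol and its reaction energy +16.3 kcal/mol. At the saddle point C8-C4 measures 2.18 Å (bond order 0.37) and C5-C3 measures 2.16 Å (bond order 0.38). There the two breaking bonds have come 61% of their way on the mean; in its class, 224 steps computed alike, the median is 60% and eight of ten lie between 59% and 63%: this step lies inside that span. Up to a reaction energy of +11.2 kcal/mol, their median, these steps make up the less uphill half, with saddle points at a median of 60%; the other half at 61%: within a point of each other: in this class the two halves do not part; this step is of the more uphill half. Three classes, computed alike and ordered by their median reaction energies, each with that median and, behind it, the median of how far the bonds have come at its saddle points: a 1,3-dipolar cycloaddition of a nitrone to an alkyne, 258 steps: -43.2 kcal/mol, 31%; a cycloreversion of a primary ozonide to a carbonyl oxide and a carbonyl compound, 32 steps: -10.1 kcal/mol, 54%; this step's class, 224 steps: +11.2 kcal/mol, 60%. A next step of this step's class has 3 points to allow for around the class's median: eight of ten or more of its steps keep within that.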